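In the azide `Clc1cccc([N:3]=[N+:7]=[N-:4])c1` the 3-chlorophenyl ring is bonded directly to N3, the chain runs on from N3 through N7 to N4, and N4 carries no group. In the partner `CC(=O)O[CH:6]=[CH2:1]`, vinyl acetate, the acetate oxygen sits on C6, and C1 is a bare methylene carbon bearing two hydrogens. The same partner serves in every member of the series. Drawn as a whole, the reaction is `Clc1cccc([N:3]=[N+:7]=[N-:4])c1.CC(=O)O[CH:6]=[CH2:1]>>CC(=O)O[C@@H:6]1[N:4]=[N:7][N:3](c2cccc(Cl)c2)[CH2:1]1`. Two bonds form, N3-C1 and N4-C6, and the chain and the alkene join into a ring of five atoms: N3, N7, N4, C6, C1. C1-C6 drops to a single bond, and so does N3-N7. The formal charges on N7 and N4 are gone in the drawn product `CC(=O)O[C@H:6]1[CH2:1][N:3](c2cccc(Cl)c2)[N:7]=[N:4]1`, where N3 still carries its group and C6 still carries the acetate oxygen. As drawn, the substituted nitrogen ends up bonded to the methylene carbon in all four members, and the unsubstituted nitrogen to the carbon bearing oxygen.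

What varies is the group on N3, and it stands directly on a reacting atom. Besides the 3-chlorophenyl member there are three others: methyl in `C[N:3]=[N+:7]=[N-:4]`, 2-chlorophenyl in `[N-:4]=[N+:7]=[N:3]c1ccccc1Cl` and pentafluorophenyl in `[N-:4]=[N+:7]=[N:3]c1c(F)c(F)c(F)c(F)c1F`. The methyl member stands alone in having no ring, with N3 bonded to a carbon that bears three hydrogens. The other three form one group, with N3 bonded to a carbon of a benzene ring. Within that group the two chlorophenyl members differ only in the place of one chlorine. In the 2-chlorophenyl member it sits on the ring carbon next to the one bearing N3, and in the 3-chlorophenyl member one ring carbon lies between them. The pentafluorophenyl member has a fluorine on each of the five remaining ring carbons, two of them next to the carbon bearing N3.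

The forecaster reasoned that the acetate oxygen would donate into the alkene. It reasoned that the main interaction would join the filled alkene orbital to the empty azide orbital. Any group that lowered that empty orbital should therefore lower the barrier. The forecaster expected that the pentafluorophenyl member would have the lowest barrier, with five fluorines pulling density through the ring. The 3-chlorophenyl member should come next, with a milder pull and no chlorine beside N3. The 2-chlorophenyl member should stand somewhat above it, with a comparable pull but a chlorine that would press on the incoming alkene and twist the ring. The forecaster expected that the methyl member would have the highest barrier, with a weak donor and no ring attached to the azide.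

The barriers come next. The setting, unless another is named: electronic energy, ωB97M-V/def2-TZVP//B3LYP-D3(BJ)/def2-SVP, the gas phase, with a barrier measured from the separated molecules. The blind forecast that the barriers would rise in the order the pentafluorophenyl member, the 3-chlorophenyl member, the 2-chlorophenyl member and the methyl member holds as far as the calculation tells them apart: in rising order of the barrier in electronic energy above the separated molecules at ωB97M-V/def2-TZVP//B3LYP-D3(BJ)/def2-SVP in the gas phase: the pentafluorophenyl member, 18.7 kcal/mol; the 2-chlorophenyl member, 20.6 kcal/mol, and the methyl member, 20.7 kcal/mol, and the 3-chlorophenyl member, 21.6 kcal/mol, about the same. The calculation finds a range of 2.9 kcal/mol between the lowest and the highest value of the barrier in electronic energy above the separated molecules at ωB97M-V/def2-TZVP//B3LYP-D3(BJ)/def2-SVP in the gas phase in the series.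

Which other quantity changes from member to member? The reaction energy is a natural place to begin. Ring closure carries a reaction energy for the 3-chlorophenyl member of -31.0 kcal/mol in electronic energy between the separate, relaxed molecules of the two sides at ωB97M-V/def2-TZVP//B3LYP-D3(BJ)/def2-SVP in the gas phase. Alongside it stands a reaction energy for the methyl member of -31.4 kcal/mol in electronic energy between the separate, relaxed molecules of the two sides at ωB97M-V/def2-TZVP//B3LYP-D3(BJ)/def2-SVP in the gas phase. The third entry is a reaction energy for the 2-chlorophenyl member of -31.9 kcal/mol in electronic energy between the separate, relaxed molecules of the two sides at ωB97M-V/def2-TZVP//B3LYP-D3(BJ)/def2-SVP in the gas phase. The remaining entry is a reaction energy for the pentafluorophenyl member of -30.3 kcal/mol in electronic energy between the separate, relaxed molecules of the two sides at ωB97M-V/def2-TZVP//B3LYP-D3(BJ)/def2-SVP in the gas phase.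

How long is N4-C6 at the transition state in each member? In rising order of the length of N4-C6 at the transition state: the 2-chlorophenyl member, 2.10 Å, and the 3-chlorophenyl member, 2.13 Å, and the pentafluorophenyl member, 2.13 Å, about the same; the methyl member, 2.17 Å. And how does N3-C1 compare within each member? N3-C1 at the transition state of the methyl member, 2.11 Å, is shorter than N4-C6, 2.17 Å. For the two chlorinated rings, N3-C1 at the transition state of the 3-chlorophenyl member, 2.12 Å, and N4-C6, 2.13 Å, are about the same, and N3-C1 at the transition state of the 2-chlorophenyl member, 2.10 Å, and N4-C6, 2.10 Å, are about the same. Turning to the ring with five fluorines, N3-C1 at the transition state of the pentafluorophenyl member, 2.11 Å, and N4-C6, 2.13 Å, are about the same.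

Bond orders give a second view of the same two bonds. Bond orders are Wiberg bond orders in the IAO basis, at B3LYP-D3(BJ)/def2-SVP. On average the two forming bonds stand at 35% of their change in bond order at the transition state of the methyl member, and N3-C1 and N4-C6 are about equally far along at the transition state of the methyl member. On average the two forming bonds stand at 36% of their change in bond order at the transition state of the pentafluorophenyl member, and on average the two forming bonds stand at 36% of their change in bond order at the transition state of the 3-chlorophenyl member. On average the two forming bonds stand at 38% of their change in bond order at the transition state of the 2-chlorophenyl member. Another measure sets the two forming bonds against each other, and here the calculation has a synchronicity of 0.96 at the transition state of the methyl member and a synchronicity of 0.99 at the transition state of the pentafluorophenyl member. The chlorinated rings give a synchronicity of 0.98 at the transition state of the 3-chlorophenyl member and a synchronicity of 0.98 at the transition state of the 2-chlorophenyl member. The transition state is early in all four members.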